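Which bonds change in the step `C/[N:6]=[N+:8](\C)[N-:9]C(=O)C(F)F.C[C:7]#[CH:4]>>C[N:6]1[N:8](C)[N:9](C(=O)C(F)F)[C:7](C)=[CH:4]1`, and how high is its barrier?

Two bonds have to be made: N6-C4 forms, and N9-C7 forms. No bond breaks as drawn. N6-N8 drops to a single bond, and C4-C7 goes from a triple bond in the reactant to a double bond in the product. N8-N9 is drawn as a single bond on both sides.

Now the partners. One of them is an open chain of three nitrogens, N6, N8 and N9. N6 carries a methyl group and is double-bonded to N8. N8 carries another methyl group and a formal positive charge. N9 carries the formal negative charge and an acyl group, a carbonyl whose carbon also bears a difluoromethyl group. The other partner is propyne: C7 carries the methyl group, C4 the terminal hydrogen. The chain has two ends, N6 and N9, and the alkyne offers two carbons, C4 and C7. As drawn, N6 goes to C4 and N9 goes to C7, with N8 staying in the middle of the chain.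

The product `C[C:7]1=[CH:4][N:6](C)[N:8](C)[N:9]1C(=O)C(F)F` is a ring of five atoms, with N6, N8, N9, C7 and C4 in that order around it. Its three nitrogens stand in a row, each with the substituent it had in the chain: a methyl group on N6, a methyl group on N8, the acyl group on N9. C7 keeps its methyl group, C4 its hydrogen, and C4-C7 is the one double bond of the ring. The product as drawn has no formal charges.

At the saddle point the reacting atoms N6, N8, N9, C7 and C4 form a ring of five atoms. What remains is the height of this saddle point.

Energies are electronic, at B3LYP-D3(BJ)/def2-SVP; the barrier is counted from the complex of the two partners; each number in a solvent rests on single points at the gas-phase geometries and is set against the gas phase; 0.5 kcal/mol or less counts as about the same. The calculation assigns the step a barrier of 13.5 kcal/mol in the gas phase. With the conductor-like model, acetonitrile raises the barrier by 2.1 kcal/mol; toluene raises it by 1.1 kcal/mol. With SMD, acetonitrile raises the barrier by 2.1 kcal/mol; toluene raises it by 0.6 kcal/mol. For each solvent the two continuum models, the conductor-like one and SMD, give barriers within 0.5 kcal/mol of each other. The charges are IAO charges. The labelled atoms are the three chain nitrogens N6, N8 and N9 and the two alkyne carbons C4 and C7: at them N6-C4 and N9-C7 form, N6-N8 drops to a single bond, C4-C7 goes from a triple to a double bond, and N8-N9 is drawn single on both sides. Signs aside, the labelled atoms bear 0.29 e less charge at the transition state than at the reactant end of the path. Of every 100 steps computed alike whose labelled atoms bear over 0.10 e less charge, signs aside, at the transition state, acetonitrile in the conductor-like model lowers the barrier in 31, leaves it about the same in 35 and raises it in 34: this step is one of the 34 with the higher barrier; in SMD acetonitrile raises this step's barrier.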